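Start with what you can read off the drawing, the acetyl member first: `CC(=O)[C:7](C)=[N+:3]=[N-:4].FC(F)(F)[C:8]#[CH:2]>>CC(=O)[C@:7]1(C)[N:3]=[N:4][CH:2]=[C:8]1C(F)(F)F`. On C7 sit a methyl group and an acetyl group, and C7 is joined to N3, which is joined to N4. On the alkyne, C8 carries the trifluoromethyl group and C2 carries a hydrogen. Which bonds must form? C7-C8 and N4-C2, closing a ring of five atoms, while C7-N3 drops to a single bond and C2-C8 drops from a triple to a double bond.

What is changed? The other member carries a phenyl group on C7 where this one carries the acetyl group: `C[C:7](=[N+:3]=[N-:4])c1ccccc1`. The methyl group and the alkyne stay as they are. The change sits directly on C7, an atom where a new bond forms.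

What would you expect from these structures alone? The forecaster reasoned that the filled orbital of the diazo unit would donate into the empty orbital of the alkyne. It argued that an acetyl group on C7 would drain electron density from the attacking atom. The forecaster expected the phenyl ring to act as a mild donor and to lift that filled orbital. The forecaster concluded that the phenyl member would have the lower barrier. It also guessed how wide the gap would be.

Unless something else is named, barriers are counted from the separated molecules and given in electronic energy, in the gas phase, at ωB97M-V/def2-TZVP//B3LYP-D3(BJ)/def2-SVP. The blind forecast that the phenyl member would have the lower barrier holds: the barrier in electronic energy above the separated molecules at ωB97M-V/def2-TZVP//B3LYP-D3(BJ)/def2-SVP in the gas phase for the acetyl member, 13.3 kcal/mol, is higher than that for the phenyl member, 9.8 kcal/mol. On the width of the gap, the blind forecast of 5.0 kcal/mol for the gap by which the phenyl member would lie below the other, both barriers taken in electronic energy above the separated molecules at ωB97M-V/def2-TZVP//B3LYP-D3(BJ)/def2-SVP in the gas phase, came out 1.5 kcal/mol too large, which counts as a hit. The barrier in electronic energy above the separated molecules at ωB97M-V/def2-TZVP//B3LYP-D3(BJ)/def2-SVP in the gas phase of the acetyl member lies 3.5 kcal/mol above that of the phenyl member.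

Now open the transition states. Start at C7, where the change sits, and ask about C7-C8. The acetyl member shows C7-C8 measuring 2.30 Å at the transition state of the acetyl member, and the phenyl member shows C7-C8 measuring 2.33 Å at the transition state of the phenyl member. The next bond to ask about is N4-C2, at the other end of the diazo unit. N4-C2 at the transition state of the phenyl member, 2.24 Å, is longer than that bond at the transition state of the acetyl member, 2.20 Å.

By bond order is meant the Wiberg bond order in the IAO basis, at B3LYP-D3(BJ)/def2-SVP. How far has each bond come? C7-C8 and N4-C2 are about equally far along at the transition state of the phenyl member, and C7-C8 and N4-C2 are about equally far along at the transition state of the acetyl member. The two members are about the same in the share of its change in bond order that C7-C8 has made and the share of its change in bond order that N4-C2 has made, all at the transition state. And where on the path do these structures stand? The transition state is early in both members.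

Where does the step end? The reaction energy in electronic energy between the separate, relaxed molecules of the two sides at ωB97M-V/def2-TZVP//B3LYP-D3(BJ)/def2-SVP in the gas phase for the acetyl member, -53.7 kcal/mol, is higher than that for the phenyl member, -57.8 kcal/mol.

What do you see with the functional used for the geometries? The barrier in electronic energy above the separated molecules at B3LYP-D3(BJ)/def2-SVP in the gas phase for the phenyl member, 5.8 kcal/mol, is lower than that for the acetyl member, 9.0 kcal/mol.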